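Between the two sides of `C[N:8](C#N)[O:1][CH3:3]>>C[N+:8](C#N)([O-:1])[CH3:3]`, the bond to be made is C3-N8 and the bond to be broken is C3-O1. The class of this step gathers steps that start from one molecule, drawn from two public data sets and recomputed alike, in each of which, as here, a carbon-nitrogen bond forms and a carbon-oxygen bond breaks. In the steps of one class the same bonds change and the same ones share an atom; the members have at most 10 non-hydrogen atoms. The reactant is an uncharged open chain of six non-hydrogen atoms, with no formal charge on any atom. At its centre stands N8, a neutral three-coordinate nitrogen bearing three different substituents: an unlabelled methyl group, a cyano group attached through its carbon, and O1. The cyano group ends in a terminal nitrogen, joined to its carbon by a triple bond. O1 is a two-coordinate oxygen, bonded on one side to N8 and on the other to C3, which makes the oxygen and its methyl carbon a methoxy group on the nitrogen. The atom shared by the two changing bonds is C3, a methyl carbon with three hydrogens and O1 as its only heavy neighbour. C3 and N8 are both bonded to O1, so the methyl group passes between two adjacent atoms. The new C3-N8 bond gives N8 four substituents and a formal positive charge, with two methyl groups on it, and O1, now bonded to N8 alone, bears a formal negative charge. On geometries from B3LYP-D3(BJ)/def2-SVP throughout: electronic energies in the gas phase, with barriers from the minimum at the reactant end of the path. From B3LYP/def2-SVP to B3LYP-D3(BJ)/def2-SVP this step's barrier goes from 81.1 kcal/mol to 80.1 kcal/mol: by -1.0 kcal/mol. Eight of ten of the 120 steps of its class computed alike show a move between -1.8 kcal/mol and -0.2 kcal/mol, with a median of -0.8 kcal/mol: this step lies inside that span. The class's median move, -0.8 kcal/mol, is smaller than the allowance, so it is the allowance that counts; take the barrier at B3LYP/def2-SVP of a next step computed alike and add the median of its class; the barrier at B3LYP-D3(BJ)/def2-SVP should lie within 1.0 kcal/mol of that: it held in eight of ten or more of these steps. With nothing added this step's barriers at B3LYP/def2-SVP and at B3LYP-D3(BJ)/def2-SVP lie 1.0 kcal/mol apart; with the median added the sum reads 80.3 kcal/mol and misses by 0.2 kcal/mol: within the allowance. The 120 steps counted include this step.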